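The question is how high the barrier of this step stands and what that number means.

The reaction as drawn is `c1ccc([C:4]([CH:9]=[C:10]=[O:1])=[O:2])cc1.COC(=O)[CH:8]=[O:5]>>COC(=O)[C@H:8]1[O:2][C:4](c2ccccc2)=[CH:9][C:10](=[O:1])[O:5]1`. On the ketene side, C4 carries the phenyl ring and the ketone oxygen O2, and C4 is joined through C9 to the ketene carbon C10, which bears O1. On the aldehyde side, C8 carries a hydrogen, the aldehyde oxygen O5 and the ester group. As drawn, from left to right, this step is a [4+2] cycloaddition of an alpha-oxoketene with a carbonyl compound to a 1,3-dioxin-4-one. Two bonds form, O2-C8 and C10-O5. C8-O5, O2-C4 and C9-C10 each drop to a single bond, and C4-C9 rises to a double bond. The drawn product holds a six-membered ring.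

From these structures the forecaster reasoned that C10 would be strongly electrophilic and that O2 would be a good internal nucleophile. It reasoned that the ester group would make C8 more electrophilic for attack by O2. The aldehyde oxygen O5 should stay a reasonable nucleophile toward C10. The forecaster judged that the phenyl group on C4 would stabilise the reactant and raise the barrier slightly. The s-cis ester should add repulsion between ester and ketene oxygens. For the reaction energy, the forecaster reasoned that two strong sigma bonds to oxygen would replace a ketene pi bond and a carbonyl pi bond. It expected the high energy of the cumulated ketene to make the step clearly downhill. It expected a cost from the conjugation lost in the product ring and from eclipsing in that ring.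

Now the barrier itself. Energies are given in electronic energy at ωB97M-V/def2-TZVP//B3LYP-D3(BJ)/def2-SVP in the gas phase, unless something else is named, and a barrier is counted from the separated molecules. For the saddle point the calculation gives a barrier of 4.5 kcal/mol in electronic energy above the separated molecules at ωB97M-V/def2-TZVP//B3LYP-D3(BJ)/def2-SVP in the gas phase. Regarding that climb, the blind forecast of 9.0 kcal/mol for the barrier in electronic energy above the separated molecules at ωB97M-V/def2-TZVP//B3LYP-D3(BJ)/def2-SVP in the gas phase was 4.5 kcal/mol too high.

The ladder of energies starts with zero-point energy, which brings a barrier of 6.0 kcal/mol in electronic energy with zero-point energy above the separated molecules at ωB97M-V/def2-TZVP//B3LYP-D3(BJ)/def2-SVP in the gas phase. Enthalpy comes next, with a barrier of 5.5 kcal/mol in enthalpy above the separated molecules at ωB97M-V/def2-TZVP//B3LYP-D3(BJ)/def2-SVP in the gas phase. The harmonic treatment of free energy then shows a barrier of 18.7 kcal/mol in free energy (harmonic, 1 atm) above the separated molecules at ωB97M-V/def2-TZVP//B3LYP-D3(BJ)/def2-SVP in the gas phase. The treatment of low modes gives a barrier of 19.9 kcal/mol in free energy (low modes after Grimme, 1 atm) above the separated molecules at ωB97M-V/def2-TZVP//B3LYP-D3(BJ)/def2-SVP in the gas phase.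

The standard state of a free energy names the concentration or pressure at which each species is taken to be present, and for dissolved molecules that is a fixed molar concentration in place of a fixed gas pressure. On the molar footing the harmonic treatment shows a barrier of 16.8 kcal/mol in free energy (harmonic, 1 M) above the separated molecules at ωB97M-V/def2-TZVP//B3LYP-D3(BJ)/def2-SVP in the gas phase. The low-mode treatment on that footing shows a barrier of 18.0 kcal/mol in free energy (low modes after Grimme, 1 M) above the separated molecules at ωB97M-V/def2-TZVP//B3LYP-D3(BJ)/def2-SVP in the gas phase. Going from electronic energy to free energy (low modes after Grimme, 1 M) at B3LYP-D3(BJ)/def2-SVP in the gas phase raises the barrier, counted from the separated molecules, by 13.6 kcal/mol.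

Where does the step lead? The path ends with a reaction energy of -22.5 kcal/mol in electronic energy between the minima at the two ends of the path at ωB97M-V/def2-TZVP//B3LYP-D3(BJ)/def2-SVP in the gas phase. The geometry level shows a reaction energy of -21.7 kcal/mol in electronic energy between the minima at the two ends of the path at B3LYP-D3(BJ)/def2-SVP in the gas phase. The free molecules show a reaction energy of -33.5 kcal/mol in electronic energy between the separate, relaxed molecules of the two sides at ωB97M-V/def2-TZVP//B3LYP-D3(BJ)/def2-SVP in the gas phase. The blind forecast of -24.0 kcal/mol for the reaction energy in electronic energy between the separate, relaxed molecules of the two sides at ωB97M-V/def2-TZVP//B3LYP-D3(BJ)/def2-SVP in the gas phase was 9.5 kcal/mol too high.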